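`CC[C:4]#[N+:5][O-:8].COC[C:6]#[CH:1]>>CC[c:4]1[n:5][o:8][cH:1][c:6]1COC`

`CC[C:4]#[N+:5][O-:8].CCO[C:6]#[CH:1]>>CCO[c:6]1[c:4](CC)[n:5][o:8][cH:1]1`

Each of the two reactions drawn here, read from left to right, is a 1,3-dipolar cycloaddition of a nitrile oxide to an alkyne.

The two structures differ in one group, the one on C6: the methoxymethyl member carries a methoxymethyl group, bonded to C6 through its methylene carbon, and the ethoxy member carries an ethoxy group, bonded to C6 through its oxygen. The nitrile oxide is the same molecule in both. Its C4 bears an ethyl group and a triple bond to N5, and N5, with a formal positive charge, is bonded to O8, which has a formal negative charge. Each alkyne is terminal, with hydrogen on C1 and a triple bond C6-C1. In both reactions, C4-C6 forms and O8-C1 forms, and as drawn no bond breaks. C6 is one end of a new bond, so the changed group stands directly on a reacting atom. Each product is an isoxazole, a five-membered ring running C4, N5, O8, C1, C6. C4-N5 and C6-C1, drawn triple in the reactants, are bonds of that ring. The ethyl group stays on C4, hydrogen stays on C1, and the methoxymethyl or ethoxy group stays on C6.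

Each structure is the one optimised in the gas phase, with the solvent model added by a single-point calculation; the two barriers have the same kind of zero: the separated molecules; all barriers here are electronic energies from one level, B3LYP-D3(BJ)/def2-SVP; gaps of 1.0 kcal/mol or less are left uncalled.

In the gas phase, the methoxymethyl member has a barrier of 8.4 kcal/mol and the ethoxy member one of 10.4 kcal/mol; the gap is 2.0 kcal/mol, and the lower barrier is the methoxymethyl member's.

In a conductor-like polarizable continuum model of toluene one finds a barrier of 10.3 kcal/mol for the methoxymethyl member and of 12.1 kcal/mol for the ethoxy member: the methoxymethyl member has the lower barrier, by 1.8 kcal/mol.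

From the gas phase to the conductor-like model of toluene the methoxymethyl member's barrier moves by +1.9 kcal/mol and the ethoxy member's by +1.7 kcal/mol; taken as the ethoxy member's barrier less the methoxymethyl member's, the gap is +2.0 kcal/mol in the gas phase and +1.8 kcal/mol in the conductor-like model of toluene, a move of 0.2 kcal/mol.

For the 342 pairs counted in this class, which 234 reactions make up, the median size of a barrier's move is 1.1 kcal/mol, that of a gap's move 0.2 kcal/mol; 0.5 kcal/mol or less is the move of eight gaps in ten; of the 180 pairs whose gap is called in the gas phase, the order in the conductor-like model of toluene is the same in 162, the reverse in none and too close to call in 18; this pair is among those counted.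

Turning to a further pair of the class, take the gap in the gas phase as the estimate of the gap in the conductor-like model of toluene, usually to within 0.5 kcal/mol; a single barrier is another matter: its median move, 1.1 kcal/mol, is at least twice the gap's, 0.2 kcal/mol; the 0.5 kcal/mol comes from the spread of the gaps' moves and says nothing of the error of the continuum model.

With 0.2 kcal/mol, the move of this pair's gap lies within the allowance of 0.5 kcal/mol; the methoxymethyl member has the lower barrier in the gas phase and in the conductor-like model of toluene alike: the order holds.

How often such an estimate holds was counted on some computed cases of the class; for further cases it may hold less often.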